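`CC(=O)c1ccc([C:8]([O:9][CH2:4][C:5]#[CH:1])=[CH2:2])cc1`

Six atoms make up the ring in which the bonds change at the saddle point of this step, namely C2, C8, O9, C4, C5 and C1, in the reaction as drawn: `CC(=O)c1ccc([C:8]([O:9][CH2:4][C:5]#[CH:1])=[CH2:2])cc1>>CC(=O)c1ccc([C:8](=[O:9])[CH2:2][CH:1]=[C:5]=[CH2:4])cc1`. As drawn, from left to right, this step is a propargyl Claisen-type [3,3]-sigmatropic rearrangement to an allene. The starting molecule is an enol ether. O9 is bonded to C8 on one side and to C4 on the other. C8 carries O9, a double bond to the methylene carbon C2, and a benzene ring with an acetyl group para to it. C4 is the methylene carbon of the propargyl group, joined by a single bond to C5. C5 and C1 share the triple bond, and C1, at the end of the chain, bears one hydrogen. C2 bears two hydrogens. In the drawn reactant, C2 and C1 are the two ends of an open chain that runs through C8, O9, C4 and C5.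

In this step one bond forms and one bond breaks. The new bond C2-C1 joins the two ends of that chain, and O9-C4 breaks. Four further bonds change order as drawn. C8-O9 rises to a double bond, and C2-C8 drops to a single bond. On the propargyl side, C4-C5 rises to a double bond, and C5-C1 drops to a double bond. No hydrogen changes its carbon, and no bond of the benzene ring or the acetyl group is among those that change.

The product has a new ketone at C8, with O9 as its carbonyl oxygen, and a methylene link at C2 that ties C8 to C1. Its new allene runs over C1, C5 and C4, with a methylene end at C4. The benzene ring now carries two ketone groups, para to each other.

Counted from the reactant at its lowest located minimum; in this class one molecule passes through the saddle point; all at B3LYP-D3(BJ)/def2-SVP, geometries and harmonic frequencies too, as an ideal gas at 298.15 K and 1 atm. A Gibbs free energy of activation adds to the electronic barrier the changes in zero-point energy, thermal enthalpy and, times minus the temperature, entropy. In electronic energy 24.3 kcal/mol, in free energy 23.6 kcal/mol: this reaction's correction comes to -0.7 kcal/mol. Four in five of 177 counted reactions of the class show a correction from -1.4 kcal/mol to +0.5 kcal/mol, median -0.6 kcal/mol; here it lies inside that range. Taking 0.6 kcal/mol off the electronic barrier of each of these reactions gave the one in free energy to within 1.1 kcal/mol in at least four cases in five: the margin to keep. For this reaction the median correction gives 23.7 kcal/mol, the computed barrier 23.6 kcal/mol: a gap of 0.1 kcal/mol, inside the margin.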